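`Brc1ccc([S@:7]([S:2][CH3:5])=[O:9])cc1>>[CH2:5]=[S:2].Brc1ccc([S:7][OH:9])cc1`

`FC(F)[S@@:7]([S:2][CH3:5])=[O:9]>>[CH2:5]=[S:2].FC(F)[S:7][OH:9]`

Read from left to right, both reactions drawn here are of one class: each is a syn elimination of a thiosulfinate over five centres, giving a thiocarbonyl compound and a sulfenic acid.

The 4-bromophenyl member and the difluoromethyl member differ in one group, the one on S7: an aromatic ring with bromine para to the sulfur in the former, a carbon bearing two fluorines and one hydrogen in the latter. Everything else in the two reactants is drawn alike, except for the handedness at S7, which does not affect the barriers. Each reactant is a thiosulfinate with two bonded sulfur atoms: S7 bears O9 and the varied group, and S2 links S7 to the methyl carbon C5, which carries H5. In both reactions H5-C5 breaks and H5-O9 forms. S2-S7 breaks in the same step, and C5-S2 rises to a double bond. The varied group is bonded directly to S7, one of the two atoms of the S2-S7 bond that breaks, and as drawn none of its own bonds forms or breaks. Each reaction has two products: the thiocarbonyl compound, in which C5 is doubly bonded to S2 and keeps two hydrogens, and a sulfenic acid, in which S7 carries the varied group and a single bond to O9, and O9 carries the former H5.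

No structure is optimised anew for either level: the geometries are those of B3LYP-D3(BJ)/def2-SVP; the zero of both barriers is the reactant at its lowest located minimum; all barriers here are electronic energies in the gas phase; two barriers that lie 1.0 kcal/mol or less apart count as too close to call.

At B3LYP-D3(BJ)/def2-SVP the barrier is 18.3 kcal/mol for the 4-bromophenyl member and 17.5 kcal/mol for the difluoromethyl member; with 0.8 kcal/mol between the two, the barriers are too close to call.

At B3LYP-D3(BJ)/def2-TZVP, the 4-bromophenyl member has a barrier of 26.4 kcal/mol and the difluoromethyl member one of 25.1 kcal/mol: the difluoromethyl member has the lower barrier, by 1.3 kcal/mol.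

With the change of level the 4-bromophenyl member's barrier moves by +8.1 kcal/mol and the difluoromethyl member's by +7.6 kcal/mol; the gap between the two, counted as the difluoromethyl member's barrier less the 4-bromophenyl member's, changes from -0.8 kcal/mol to -1.3 kcal/mol, by 0.5 kcal/mol.

Across 87 counted pairs of 71 reactions in this class, barriers move by 7.9 kcal/mol in the median, gaps by 0.3 kcal/mol, each taken without its sign; in eight of ten pairs the gap moves by 0.8 kcal/mol at most; of the 39 pairs with a called gap at B3LYP-D3(BJ)/def2-SVP the order is the same at B3LYP-D3(BJ)/def2-TZVP for 34, the other way round for 1 and too close to call for 4; this pair is one of those counted.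

Should a further pair of this class come up, the gap at B3LYP-D3(BJ)/def2-TZVP is usually found within 0.8 kcal/mol of the gap at B3LYP-D3(BJ)/def2-SVP; against a gap's 0.3 kcal/mol, a barrier's own median move is 7.9 kcal/mol: twice as much or more; the 0.8 kcal/mol comes from the spread of the gaps' moves and says nothing of the error of either level.

Worked on this pair: a move of 0.5 kcal/mol, within the allowance of 0.8 kcal/mol; and an order that cannot be called at B3LYP-D3(BJ)/def2-SVP is called at B3LYP-D3(BJ)/def2-TZVP: the lower barrier is the difluoromethyl member's.

How often such an estimate holds was counted on some computed cases of the class; for further cases it may hold less often.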